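In `N/[CH:8]=[C:2](\N)N[CH:9]=[O:6]>>N[C@@H:8]1[O:6][C@H:9]2N[C@:2]21N`, C2-C9 and C8-O6 are the bonds to be made, and C2-C8 and C9-O6 are the double bonds that each drop to a single bond. The steps classed with this one are steps that start from one molecule, taken from a public data set and computed anew; they share one pattern of bonds with it: a carbon-carbon bond forms, a carbon-oxygen bond forms, a carbon-carbon double bond becomes a single bond and a carbon-oxygen double bond becomes a single bond. In the steps of one class the same bonds change and the same ones share an atom; the members have at most 9 non-hydrogen atoms. The reactant is an open-chain formamide whose nitrogen stands on a diaminoethene unit. C2 and C8 are the two alkene carbons. C2 bears an amino group and the amide nitrogen; C8 bears an amino group and one hydrogen, and the two amino groups stand cis across the double bond as drawn. The amide nitrogen bears one hydrogen and links C2 to C9, the formyl carbon, which carries one hydrogen and the carbonyl oxygen O6. The product is a fused bicycle: a three-membered ring of C2, C9 and the former amide nitrogen shares the new C2-C9 bond with a four-membered ring of C2, C8, O6 and C9. O6 is now an ether oxygen between C8 and C9. C8 bears an amino group and one hydrogen, C9 bears the ring nitrogen and one hydrogen, and C2 bears the ring nitrogen and an amino group; all three carbons are stereocentres as drawn. Electronic energies in the gas phase, barriers from the minimum at the reactant end of the path; both levels on geometries from B3LYP-D3(BJ)/def2-SVP. This step's barrier reads 76.8 kcal/mol at B3LYP/def2-SVP and 76.4 kcal/mol at B3LYP-D3(BJ)/def2-SVP, a move by -0.4 kcal/mol. Among the 118 steps of its class computed alike the median move is -0.4 kcal/mol; between -0.9 kcal/mol and +0.4 kcal/mol lie eight of ten: this step lies inside that span. A small median move, -0.4 kcal/mol: the allowance is what to mind; for a next step computed alike expect the barrier at B3LYP-D3(BJ)/def2-SVP within 0.8 kcal/mol of its barrier at B3LYP/def2-SVP plus the class's median: eight of ten or more of the counted steps lay inside. Left as it stands, this step's 76.8 kcal/mol at B3LYP/def2-SVP lies 0.4 kcal/mol from its barrier at B3LYP-D3(BJ)/def2-SVP; the class's median added gives a sum of 76.4 kcal/mol, 0.0 kcal/mol away: within the allowance. This step is itself among the 118 steps counted.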